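Question: how high is the barrier for the fragmentation `[H]/N=[C:9](/C)[CH2:2][CH:3](C)[NH2:1]>>C[CH:3]=[CH2:2].[H]/N=[C:9](/C)[NH2:1]`, and what does its transition state look like, set against a forecast made from the structures alone?

The forecaster could see the drawn reactant `[H]/N=[C:9](/C)[CH2:2][CH:3](C)[NH2:1]`, the two products `[CH2:2]=[CH:3]C` and `[H]/N=[C:9](/C)[NH2:1]`, and the list of bonds that change. It saw no energy, no length and no bond order of the calculation. The drawing says this much: the amine nitrogen N1 stands on C3, C3 is joined to the methylene carbon C2, and C2 is joined to the imine carbon C9. In the step C9-N1 forms, while C2-C9 breaks and C3-N1 breaks. The reacting atoms N1, C3, C2 and C9 form a ring of four atoms at the transition state, and no hydrogen changes its place.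

The forecaster reasoned that the imine nitrogen could take up electron density while N1 attacks C9. It thought that the methyl groups on C3 and C9 would help somewhat. Against this, the forecaster judged the amine to be a poor leaving group from carbon, and it expected the four-membered array to force bent partial bonds. The barrier should therefore be high, yet the forecaster expected the push from N1 to keep it under the cost of simply pulling a carbon-carbon bond apart. The new bond from N1 to C9 was expected to be substantially formed but still long at the saddle point, and the bond from C2 to C9 should be clearly stretched beyond its normal length. The forecaster argued that bond making and bond breaking would be roughly balanced and that the products would not be dramatically more stable than the reactant, so that the transition state should be central.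

Now the geometry. In the optimised saddle point the forming bond appears as C9-N1 measuring 1.55 Å at the transition state, on its way to C9-N1 measuring 1.39 Å at the product end of the path. The blind forecast of 1.95 Å for C9-N1 at the transition state was 0.40 Å too long. The carbon-carbon bond that is given up starts with C2-C9 measuring 1.52 Å at the reactant end of the path, and the calculation finds C2-C9 measuring 2.10 Å at the transition state. For this distance, the forecast of 2.05 Å for C2-C9 was 0.05 Å too short, which counts as a hit. The third bond of the ring goes from C3-N1 measuring 1.46 Å at the reactant end of the path to C3-N1 measuring 1.78 Å at the transition state.

How far has each bond come? A word on the measures: charges are IAO charges and bond orders are Wiberg bond orders in the IAO basis, at B3LYP-D3(BJ)/def2-SVP. By these measures C9-N1 has covered 72% of the way to its product bond order at the transition state, and C3-N1 has covered 42% of the way to its product bond order. For the bond between the two carbons, C2-C9 has covered 60% of the way to its product bond order. Over the ring as a whole, the three forming and breaking bonds have made 58% of their change in bond order on average. On the place of the saddle point along the path, the blind forecast that the transition state would be central holds: the transition state is central.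

What remains is the height of the climb. The convention is as follows: unless something else is named, an energy here is an electronic energy at ωB97M-V/def2-TZVP on geometries from B3LYP-D3(BJ)/def2-SVP in the gas phase, and a barrier is counted from the minimum at the reactant end of the path. The products lie at a reaction energy in electronic energy between the minima at the two ends of the path at ωB97M-V/def2-TZVP//B3LYP-D3(BJ)/def2-SVP in the gas phase that comes to 11.4 kcal/mol. For the step itself the computed result is a barrier of 77.3 kcal/mol in electronic energy above the minimum at the reactant end of the path at ωB97M-V/def2-TZVP//B3LYP-D3(BJ)/def2-SVP in the gas phase. Concerning this energy, the blind forecast of 52.0 kcal/mol for the barrier in electronic energy above the minimum at the reactant end of the path at ωB97M-V/def2-TZVP//B3LYP-D3(BJ)/def2-SVP in the gas phase was 25.3 kcal/mol too low.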